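The ring of reacting atoms at the saddle point of `[CH2:6]=[N+:7]=[N-:4].C/[N:9]=[CH:1]/CC(F)F>>C[N:9]1[N:4]=[N:7][CH2:6][C@H:1]1CC(F)F` holds five atoms, in the sequence C6, N7, N4, N9, C1, and every bond that changes lies in it. As drawn, from left to right, this step is a 1,3-dipolar cycloaddition of a diazo compound to an imine.

The diazo compound `[CH2:6]=[N+:7]=[N-:4]` is an open chain of three heavy atoms. C6 carries two hydrogens and no other substituent, and a double bond joins it to N7, which bears the formal positive charge. A second double bond joins N7 to N4, which bears the formal negative charge and has no further substituent. The imine `C/[N:9]=[CH:1]/CC(F)F` has its carbon-nitrogen double bond between C1 and N9. N9 carries a methyl group. C1 carries one hydrogen and a two-carbon chain: a methylene group, then a terminal carbon with one hydrogen and two fluorine atoms. The fluorine atoms therefore stand on the second carbon out from C1, outside the reacting atoms. Neither reactant contains a ring as drawn.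

Two bonds form, C6-C1 and N4-N9. They join the two ends of the diazo chain to the two atoms of the imine double bond: C6 to the carbon, N4 to the nitrogen. C6-N7 drops to a single bond, and C1-N9 drops to a single bond. N7-N4 is drawn as a double bond on both sides of the arrow. No bond is marked as breaking.

The product `C[N:9]1[N:4]=[N:7][CH2:6][C@H:1]1CC(F)F` is a neutral five-membered ring with three adjacent nitrogen atoms and two adjacent carbon atoms. Its new bonds are C6-C1 and N4-N9; the formal charges of N7 and N4 are gone, and C1, which bears the hydrogen and the fluorinated chain, is a stereocentre drawn in one configuration.

In this class two molecules meet at the saddle point; level, geometries and harmonic frequencies: B3LYP-D3(BJ)/def2-SVP; ideal gases, 298.15 K, 1 atm each; barriers count from the separated molecules. Added here are the changes in zero-point energy and thermal enthalpy and the entropy term, which is minus the temperature times the change in entropy. A correction of +14.6 kcal/mol leads from 13.3 kcal/mol in electronic energy to 27.9 kcal/mol in free energy. By itself the entropy term is +13.4 kcal/mol: two molecules that moved freely are one unit at the saddle point, and that motion is now vibration. 54 reactions of the class are counted: their median correction is +14.7 kcal/mol, and four of five run from +13.8 kcal/mol to +15.8 kcal/mol; here it lies inside that range. A margin of 1.1 kcal/mol around the electronic barrier plus 14.7 kcal/mol took in at least four in five of these reactions: keep it for a further reaction. This reaction's own sum, 28.0 kcal/mol, misses the computed 27.9 kcal/mol by 0.1 kcal/mol: inside the margin.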